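The bonds to account for in `[c:4]1cc(CN(C)C)nc(S[C@@H]2[C@H](O[C@H](OC)[C@H](O)[C@H]2O)CO)c1OC[CH:8]=[CH2:7]>>[C@H]1([C@@H](CO)O[C@@H]([C@H](O)[C@H]1O)OC)Sc1nc(CN(C)C)c[c:4]2[C@H:8](COc21)[CH2:7]` are these: C8-C4 forms, C7-C8 drops to a single bond, and no bond is drawn as breaking. In kind, the step is a five-membered ring closure by an aryl radical on an allyl group. In the reactant, C4 is the pyridine ring carbon that carries the unpaired electron. The ring carbon next to it bears the oxygen of the allyl ether, and in that allyl group C8 is the inner alkene carbon and C7 the terminal one. The other substituents on the pyridine ring are a sugar linked through sulfur and a dimethylaminomethyl group, and neither stands on a carbon next to C4. In the product, C8 is bonded to C4 and also carries C7, which is now a methylene group with the unpaired electron. Two questions of geometry are open. How far apart are C8 and C4 at the saddle point? And what length does C7-C8 have in that structure? The transition state has C8-C4 at 2.27 Å in the transition structure and a C7-C8 distance of 1.35 Å in the transition state. Beside these stand a C7-C8 distance of 1.32 Å at the path's start, a C7-C8 distance of 1.49 Å at the product end of the path and a C8-C4 distance of 1.52 Å at the path's product end. Two questions of energy remain: how high is the barrier, and what is the energy balance of the step? Both geometries and energies were taken from the neural network potential OrbMol v2. In what comes next, numbers mean gas-phase free energy (low modes treated after Grimme, 298 K, 1 atm), measured from the path's first minimum. The ring closure has a 4.6 kcal/mol barrier. Overall, the step has a reaction energy that comes to -30.9 kcal/mol between the path's two minima. The barrier is that of one initial conformer. The potential aims to copy ωB97M-V in def2-TZVPD.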